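Bonds to make and break, by label, in `C[CH2:4][CH2:8][N:3](N)C(N)=O>>[H]/[C-:8]=[N+:3](\N)C(N)=O.C[CH3:4]`: C4-H8 forms, C8-H8 and C8-C4 break. The steps of one class all share one pattern of changing bonds between the same elements; in this step a carbon-hydrogen bond forms, a carbon-carbon bond breaks, a carbon-hydrogen bond breaks and a carbon-nitrogen single bond becomes a double bond; the members are steps that start from one molecule, taken from two public data sets and computed anew. The class takes in which changing bonds share an atom and leaves out all else in a structure; in size the members go up to 10 non-hydrogen atoms.

The reactant is a single open-chain molecule with a propyl chain on N3. In that chain, C8 is the methylene bonded to N3, C4 is the neighbouring methylene, and a methyl group ends the chain at C4. C8 carries two hydrogens, and H8 is one of them. C4 carries two hydrogens of its own besides the methyl group. N3 has three neighbours: C8, an amino nitrogen, and a carbonyl carbon that bears a second amino group. C8 is the atom shared by C8-H8, C8-C4 and C8-N3, and H8 is shared by C8-H8 and C4-H8. Reading the two sides of the arrow, H8 is bonded to C8 on the left and to C4 on the right. One molecule gives two. At the saddle point C4, C8 and H8 form a three-membered ring, and N3 lies outside it. One product is ethane, in which C4 bears three hydrogens and the methyl group. In the other product C8-N3 rises to a double bond, C8 bears one hydrogen and a formal negative charge, and N3 bears a formal positive charge.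

B3LYP-D3(BJ)/def2-SVP for energies, geometries and harmonic frequencies alike, an ideal gas at 298.15 K and 1 atm; in this class one molecule passes through the saddle point, and barriers count from the minimum at the reactant end of the path. A Gibbs free energy of activation adds to the electronic barrier the changes in zero-point energy, thermal enthalpy and, times minus the temperature, entropy. This step's barrier: 74.5 kcal/mol in electronic energy, 68.8 kcal/mol in free energy; the correction is -5.7 kcal/mol. Taken alone the entropy term amounts to -1.1 kcal/mol; with one molecule, translation is kept and rotation nearly so, and what changes is vibration. 89 steps counted for the class: a median correction of -5.5 kcal/mol, four in five between -6.4 kcal/mol and -4.3 kcal/mol; this step's correction lies inside that range. To estimate a further step of this class, take 5.5 kcal/mol off its electronic barrier and expect to be within 1.2 kcal/mol, as for at least four in five counted steps. Checked on this step itself: 69.0 kcal/mol from the rule, 68.8 kcal/mol from the calculation, a distance of 0.2 kcal/mol, inside the margin.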